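Question: how high is the barrier, and what does the transition state look like, when `N#CCC(N)=O` rearranges to `C=C=NC(N)=O`?

The forecaster could see the two drawn structures, the list of bonds that change, the level of theory and the medium. No energy, no length and no bond order of the calculation was open to it. With labels on the reacting atoms the step is `N[C:3](=O)[CH2:5][C:6]#[N:8]>>N[C:3](=O)[N:8]=[C:6]=[CH2:5]`. The carbamoyl carbon C3 carries an amino group and a carbonyl oxygen. In the reactant it is bonded to the methylene carbon C5, and C5 is bonded to the cyano carbon C6, which is bonded to N8. In the product C3 is bonded to N8. The bond C3-C5 breaks and the bond C3-N8 forms. As drawn, C5-C6 rises to a double bond, and the triple bond of the cyano group becomes a double bond. At the transition state the reacting atoms C3, C5, C6 and N8 form a ring of four atoms.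

From these structures the forecaster reasoned that the cyano group would want to stay linear. It reasoned that bending this group until N8 reaches C3 should be costly. The forecaster thought that the carbonyl oxygen and the amino group would leave C3 open to attack by the lone pair on N8, but it judged that this help would count for less than the cost of the small ring. The forecaster concluded that the breaking and the forming bond should be long and weak at the saddle point, and that the barrier should be high. The forecaster judged that the product would be less stable than the reactant, so it expected a transition state that looks like the product. It pictured a C3-C5 bond that would already be stretched out, and a C3-N8 contact that would already have closed in further than that. The saddle point should then lie late on the path.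

Now the calculation, beginning with the geometry. The bond that is given up starts with C3-C5 at 1.55 Å at the reactant end of the path. The optimised saddle point has C3-C5 at 2.36 Å at the transition state. On that distance, the forecast of 2.05 Å for C3-C5 was 0.31 Å too short. The bond that takes its place ends with C3-N8 at 1.45 Å at the product end of the path, and the saddle point has C3-N8 at 2.08 Å at the transition state. The forecast of 1.85 Å for C3-N8 was 0.23 Å too short.

How far has each bond come by then? A word on the scale comes in here: bond orders are Wiberg bond orders in the IAO basis and charges are IAO charges. The computed saddle point carries a bond order of 0.20 for C3-C5 at the transition state and a bond order of 0.23 for C3-N8. Counted as progress, C3-C5 stands at 81% of its change in bond order, while C3-N8 stands at 22% of its change in bond order. The bridge between C5 and N8 shows a bond order of 1.33 for C5-C6 and a bond order of 2.24 for N8-C6. The migrating carbon goes from 0.44 e on C3 at the reactant end of the path to 0.56 e on C3 at the transition state. For the two bonds as a pair, on average the two forming and breaking bonds stand at 51% of their change in bond order. Regarding the place of the saddle point on the path, the blind forecast that the transition state would be late does not hold: the transition state is central.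

The energies remain, and their convention is this: unless something else is named, an energy here is an electronic energy at B3LYP-D3(BJ)/def2-SVP in the gas phase, and a barrier is counted from the minimum at the reactant end of the path. Between the two ends the calculation finds a reaction energy in electronic energy between the minima at the two ends of the path at B3LYP-D3(BJ)/def2-SVP in the gas phase that comes to 19.7 kcal/mol. The climb to the four-atom ring is a barrier in electronic energy above the minimum at the reactant end of the path at B3LYP-D3(BJ)/def2-SVP in the gas phase that comes to 81.6 kcal/mol. Against that height, the blind forecast of 55.0 kcal/mol for the barrier in electronic energy above the minimum at the reactant end of the path at B3LYP-D3(BJ)/def2-SVP in the gas phase was 26.6 kcal/mol too low.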